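`C[C@:5]1(c2ccc([N+](=O)[O-])cc2)[CH2:2][C:1](=O)[O:7]1`

C2-C1 and C5-O7 are the two bonds that break, and no new pair of atoms gets joined: C2-C5 rises to a double bond and O7-C1 rises to a double bond, each between atoms already bonded in the starting material. With those atoms labelled, the whole reaction is `C[C@:5]1(c2ccc([N+](=O)[O-])cc2)[CH2:2][C:1](=O)[O:7]1>>C[C:5](c1ccc([N+](=O)[O-])cc1)=[CH2:2].O=[C:1]=[O:7]`.

The starting material is `C[C@]1(c2ccc([N+](=O)[O-])cc2)CC(=O)O1`, a cyclic ester, and with labels it is `C[C@:5]1(c2ccc([N+](=O)[O-])cc2)[CH2:2][C:1](=O)[O:7]1`. The ester sits in a four-membered ring. Going round that ring, the carbonyl carbon C1 is joined to the methylene carbon C2, C2 to the quaternary carbon C5, C5 to the ring oxygen O7, and O7 back to C1. C1 also carries the carbonyl oxygen, which stands outside the ring and has no label. C2 carries two hydrogens and no other group. C5 carries no hydrogen. Its two groups outside the ring are a methyl group and a para-nitrophenyl group, a benzene ring with the nitro group opposite the point of attachment. The nitrogen of the nitro group is drawn with a positive charge and one of its oxygens with a negative charge, and the molecule as a whole is neutral. C5 is drawn as a stereocentre with one defined configuration.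

Two molecules come out, and the four-membered ring is gone from both. One is the alkene `C=C(C)c1ccc([N+](=O)[O-])cc1`, with labels `C[C:5](c1ccc([N+](=O)[O-])cc1)=[CH2:2]`. C2 is its methylene end, still with its two hydrogens. C5 is the other alkene carbon, and it holds on to the methyl group and the para-nitrophenyl group, which now share that one carbon. C5 is no longer a stereocentre in this product. The benzene ring and its nitro group appear in the alkene as they were drawn in the starting material. The other molecule is carbon dioxide, `O=C=O`, with labels `O=[C:1]=[O:7]`. It holds C1, O7 and the former carbonyl oxygen.

This reaction's class has a card, which rests on 30 reactions of our own computing; each is, as drawn, a loss of carbon dioxide from a beta-lactone ([2+2] cycloreversion to an alkene), and has a path that joins its two ends; all of them start from a 4,4-disubstituted beta-lactone, and vary in the group on the ring carbon of the beta-lactone that bears the ring oxygen and a methyl group. The level is ωB97M-V/def2-TZVP//B3LYP-D3(BJ)/def2-SVP in the gas phase, the energies are electronic, and a barrier counts from the minimum at the reactant end of the path. The card's barriers have a median of 38.9 kcal/mol; eight of ten lie between 36.6 kcal/mol and 41.0 kcal/mol. As an estimate for a member left out, the median of the others has a mean absolute error of 1.5 kcal/mol; for 70% of the members it lies within two kcal/mol. Left out in its turn, this reaction is given 38.9 kcal/mol. The barrier from the calculation itself is 39.4 kcal/mol. Against the card's middle eight tenths this barrier lies inside the span. The estimate came out 0.5 kcal/mol too low, a miss smaller than the card's mean error of 1.5 kcal/mol. At the saddle point, for C2-C1 the card's middle eight tenths run from 1.69 Å to 1.76 Å, the card's estimate is 1.73 Å, the calculated length 1.74 Å; for C5-O7 the card's middle eight tenths run from 2.18 Å to 2.29 Å, the card's estimate is 2.23 Å, the calculated length 2.21 Å. Judged by how far the bond changes have come, the transition state is central.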